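The reaction `O=[CH:6]/[CH:9]=[N:2]/O>>O=[C:6]=[CH:9][NH:2]O` starts from a short open chain. C6 is an aldehyde carbon: it carries the hydrogen H6 and a doubly bonded oxygen. Its neighbour C9 bears one hydrogen and is joined by a double bond to N2, and N2 carries a hydroxyl group. H6 is bonded to C6, and only C9 stands between C6 and N2.

Read across the arrow, the step moves H6 from C6 to N2: C6-H6 breaks and N2-H6 forms. C6-C9 rises to a double bond and C9-N2 drops to a single bond. The oxygen on C6 stays doubly bonded and the hydroxyl group stays on N2. At the saddle point the reacting atoms N2, H6, C6 and C9 form a ring of four atoms. The saddle point and the minima on both sides were optimised at B3LYP-D3(BJ)/def2-SVP in the gas phase; B3LYP/def2-SVP and ωB97M-V/def2-TZVP are single points on those structures. How high is the barrier at each of these levels, how far does the number differ from level to level, and what does the dispersion term contribute?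

The level is B3LYP-D3(BJ)/def2-SVP in the gas phase and the energies are given in electronic energy, unless something else is named; a barrier is counted from the minimum at the reactant end of the path. The shift of H6 from C6 to N2 faces a barrier of 71.5 kcal/mol in electronic energy above the minimum at the reactant end of the path at B3LYP-D3(BJ)/def2-SVP in the gas phase. A single point with the dispersion term left out yields a barrier of 71.6 kcal/mol in electronic energy above the minimum at the reactant end of the path at B3LYP/def2-SVP//B3LYP-D3(BJ)/def2-SVP in the gas phase. The remaining single point comes to a barrier of 76.0 kcal/mol in electronic energy above the minimum at the reactant end of the path at ωB97M-V/def2-TZVP//B3LYP-D3(BJ)/def2-SVP in the gas phase.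

Now the reaction energies. The step carries a reaction energy of 19.8 kcal/mol in electronic energy between the minima at the two ends of the path at B3LYP-D3(BJ)/def2-SVP in the gas phase. The single point with the dispersion term left out yields a reaction energy of 19.9 kcal/mol in electronic energy between the minima at the two ends of the path at B3LYP/def2-SVP//B3LYP-D3(BJ)/def2-SVP in the gas phase. The remaining single point comes to a reaction energy of 17.6 kcal/mol in electronic energy between the minima at the two ends of the path at ωB97M-V/def2-TZVP//B3LYP-D3(BJ)/def2-SVP in the gas phase.

What remains is the size of each shift against the level of the optimisation, in the same order of levels. At B3LYP-D3(BJ)/def2-SVP, in electronic energy, the D3(BJ) dispersion term moves the barrier, counted from the minimum at the reactant end of the path, by 0.1 kcal/mol, which counts as about the same. As for the remaining level, going from B3LYP-D3(BJ)/def2-SVP to ωB97M-V/def2-TZVP//B3LYP-D3(BJ)/def2-SVP, in electronic energy in the gas phase, raises the barrier, counted from the minimum at the reactant end of the path, by 4.5 kcal/mol.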